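Note to self, starting from the drawing, `COc1ccc([C:4]2=[CH:5][C:6](=O)[C@@H:1]2OC)cc1>>COc1ccc(/[C:4]([CH:5]=[C:6]=O)=[CH:1]\OC)cc1`: on the left, C1 carries a methoxy group and one hydrogen, C4 carries a para-methoxyphenyl group, C5 carries one hydrogen, and C6 carries the carbonyl oxygen.

The step drawn here, read from left to right, is an electrocyclic ring opening of a cyclobutenone to a vinylketene.

The left-hand molecule has a four-membered carbocycle made of C1, C4, C5 and C6. C1 is its one saturated carbon and a stereocentre, and it has C6 as one ring neighbour and C4 as the other. The aryl-bearing carbon C4 and the carbonyl carbon C6 are both joined to C5, and C4 and C5 share the ring's double bond.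

Now the bond changes, read from left to right. C6-C1 breaks, and this opens the ring. C4-C1 rises to a double bond. C5-C4 drops to a single bond. C6-C5 rises to a double bond.

The right-hand molecule is open-chain, with C4 as its branch point, bonded to the aryl group, C1 and C5. C6 stands at the end of the chain, doubly bonded to its oxygen as well as to C5. C1 is an alkene carbon in this molecule, and the stereocentre is gone. As drawn, the methoxy group on C1 is cis to the aryl group on C4 and trans to C5.

Every barrier here is an electronic energy at B3LYP-D3(BJ)/def2-SVP; the geometries are those optimised in the gas phase, and a solvent model enters by single-point energies on them; each barrier stands above the reactant at its lowest located minimum.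

For this step a barrier of 22.5 kcal/mol in the gas phase stands beside one of 23.1 kcal/mol in a conductor-like polarizable continuum model of toluene, and the shift is +0.6 kcal/mol.

Among the steps counted for the class, 919 in all, the shift of the barrier has +0.8 kcal/mol as its median and +0.3 kcal/mol to +1.1 kcal/mol as the span of eight in ten; this step is one of the counted; it lies within that span.

As for a further step of this class, the barrier in the gas phase plus 0.8 kcal/mol serves as the estimate of the one in the conductor-like model of toluene; that estimate has a margin of 0.5 kcal/mol, the farthest that the span runs from its median; the margin is on the shift alone, not on how true the continuum model is; at 0.5 kcal/mol the margin is over half of the median's 0.8 kcal/mol: the rule says which way the barrier shifts rather than how far.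

Carried out on this step, the rule gives 22.5 kcal/mol plus 0.8 kcal/mol, that is 23.3 kcal/mol, and the calculation in the conductor-like model of toluene has 23.1 kcal/mol, and that leaves 0.2 kcal/mol, inside the margin; had nothing been added, 0.6 kcal/mol would lie between the two.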